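Which way round do these two molecules join: does the methyl-bearing carbon end up at carbon or at nitrogen?

Let us take it slowly and begin with the drawings. The first partner is `C[N-:9][N+:8]#[C:4]C(F)(F)F`. Read along its chain: a methyl group sits on N9, N9 is joined to N8, and N8 is joined to C4, which carries a trifluoromethyl group. N9 bears the formal negative charge and N8 the formal positive one. The two ends of this chain are N9 and C4. The second partner is `C[C:5](C)=[CH:2]OC(F)(F)F`. Its double bond joins C5 and C2. C5 carries two methyl groups, and this is the methyl-bearing carbon of your question. C2 carries one hydrogen and, through oxygen, a trifluoromethoxy group.

Each end of the chain has to find one end of the double bond, and that gives a fork with two branches. On the methyl-bearing carbon at carbon path, drawn as `C[N-:9][N+:8]#[C:4]C(F)(F)F.C[C:5](C)=[CH:2]OC(F)(F)F>>C[N:9]1[N:8]=[C:4](C(F)(F)F)[C:5](C)(C)[C@H:2]1OC(F)(F)F`, C4-C5 forms and N9-C2 forms. On the methyl-bearing carbon at nitrogen path, drawn as `C[N-:9][N+:8]#[C:4]C(F)(F)F.C[C:5](C)=[CH:2]OC(F)(F)F>>C[N:9]1[N:8]=[C:4](C(F)(F)F)[C@H:2](OC(F)(F)F)[C:5]1(C)C`, C4-C2 forms and N9-C5 forms. The same atoms take part on both branches, and only the pairing differs. Either way two bonds form, the C5-C2 double bond drops to a single bond, the C4-N8 triple bond drops to a double bond, and the product holds a ring of five atoms. One product has C5 bonded to C4, the other has C5 bonded to N9.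

The forecaster reasoned that the trifluoromethoxy group on C2 and the two methyls on C5 would roughly cancel in their electronic pull. It reasoned that the carbon-carbon bond would be the more advanced of the two new bonds. The forecaster argued that bringing the trifluoromethyl-bearing C4 up to the dimethyl-bearing C5 would force two heavily substituted centres together. The forecaster expected that the methyl-bearing carbon at nitrogen path would have the lower barrier.

Energies are given in electronic energy at ωB97M-V/def2-TZVP//B3LYP-D3(BJ)/def2-SVP in the gas phase and a barrier is counted from the separated molecules, unless something else is named. Concerning the barriers, the blind forecast that the methyl-bearing carbon at nitrogen path would have the lower barrier does not hold: the barrier in electronic energy above the separated molecules at ωB97M-V/def2-TZVP//B3LYP-D3(BJ)/def2-SVP in the gas phase on the methyl-bearing carbon at carbon path, 9.5 kcal/mol, and that on the methyl-bearing carbon at nitrogen path, 9.5 kcal/mol, are about the same.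

Now we can walk each path up to its transition state, beginning with the bonds that are forming. At both transition states the reacting atoms form a ring of five atoms. The bond orders are of Wiberg's kind, in the IAO basis, at B3LYP-D3(BJ)/def2-SVP. Picture the two forming bonds stretched across the gap: the calculation finds lengths of 2.32 Å for C4-C5 and 2.43 Å for N9-C2 at the transition state of the methyl-bearing carbon at carbon path. How far have those bonds come? C4-C5 has made 25% of its change in bond order, and N9-C2 has made 18% of its change in bond order.

Now turn to the other branch, where the partners meet the opposite way round. Its optimised structure has lengths of 2.27 Å for C4-C2 and 2.48 Å for N9-C5 at the transition state of the methyl-bearing carbon at nitrogen path. Ask how far once again: C4-C2 has made 26% of its change in bond order, and N9-C5 has made 19% of its change in bond order. Both saddle points can now be placed along their paths: the transition state is early in both paths.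

Now set the two barriers next to each other, and come back to your question. In the calculation, the barrier in electronic energy above the separated molecules at ωB97M-V/def2-TZVP//B3LYP-D3(BJ)/def2-SVP in the gas phase of the methyl-bearing carbon at nitrogen path and that of the methyl-bearing carbon at carbon path lie 0.0 kcal/mol apart, which counts as about the same. The methyl-bearing carbon at nitrogen path and the methyl-bearing carbon at carbon path lie too close to name a winner.

Next come the products. The reaction energy in electronic energy between the separate, relaxed molecules of the two sides at ωB97M-V/def2-TZVP//B3LYP-D3(BJ)/def2-SVP in the gas phase on the methyl-bearing carbon at carbon path, -77.0 kcal/mol, is lower than that on the methyl-bearing carbon at nitrogen path, -72.2 kcal/mol. One pair of barriers remains to be read: the barrier in electronic energy above the separated molecules at B3LYP-D3(BJ)/def2-SVP in the gas phase on the methyl-bearing carbon at carbon path, 3.5 kcal/mol, and that on the methyl-bearing carbon at nitrogen path, 4.1 kcal/mol, are about the same.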